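In the diene `[CH2:7]=[CH:4][C:1](=[CH2:6])C`, C1 carries a methyl group and the methylene end C6, and its neighbour C4 carries the methylene end C7. In the thiocarbonyl compound `[S:9]=[C:3](C1CC1)C1CC1`, two cyclopropyl groups sit on C3, the carbon of the C3-S9 double bond. The step as drawn is `C[C:1]([CH:4]=[CH2:7])=[CH2:6].C1CC1[C:3](C1CC1)=[S:9]>>C[C:1]1=[CH:4][CH2:7][C:3](C2CC2)(C2CC2)[S:9][CH2:6]1`. As drawn, from left to right, this step is a hetero-Diels-Alder reaction of a diene with a thiocarbonyl compound. C7-C3 forms and C6-S9 forms. C4-C1 rises to a double bond, while C7-C4, C1-C6 and C3-S9 each drop to a single bond. The product `CC1=CCC(C2CC2)(C2CC2)SC1` holds a six-membered ring with one sulfur atom.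

How high is the barrier of this step, and what does that figure depend on? Energies are given in electronic energy at ωB97M-V/def2-TZVP//B3LYP-D3(BJ)/def2-SVP in the gas phase and a barrier is counted from the separated molecules, unless something else is named. The calculation finds a 16.9 kcal/mol barrier above the separated molecules, in electronic energy at ωB97M-V/def2-TZVP//B3LYP-D3(BJ)/def2-SVP in the gas phase. The next kind of energy brings in zero-point energy, and the saddle point then stands at a 17.9 kcal/mol barrier above the separated molecules, in electronic energy with zero-point energy at ωB97M-V/def2-TZVP//B3LYP-D3(BJ)/def2-SVP in the gas phase. Enthalpy comes to a 17.5 kcal/mol barrier above the separated molecules, in enthalpy at ωB97M-V/def2-TZVP//B3LYP-D3(BJ)/def2-SVP in the gas phase. For the geometry's own level, the barrier, counted from the separated molecules, moves by 0.6 kcal/mol when enthalpy takes the place of electronic energy at B3LYP-D3(BJ)/def2-SVP in the gas phase: the two values count as about the same. Free energy gives a 30.8 kcal/mol barrier above the separated molecules, in free energy (harmonic, 1 atm) at ωB97M-V/def2-TZVP//B3LYP-D3(BJ)/def2-SVP in the gas phase, and the other standard state gives a 28.9 kcal/mol barrier above the separated molecules, in free energy (harmonic, 1 M) at ωB97M-V/def2-TZVP//B3LYP-D3(BJ)/def2-SVP in the gas phase. Again for the geometry's own level, the barrier, counted from the separated molecules, rises by 13.9 kcal/mol when free energy (harmonic, 1 atm) takes the place of electronic energy at B3LYP-D3(BJ)/def2-SVP in the gas phase.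

In the treatment of low modes after Grimme, the entropy of each vibration lies between that of a harmonic oscillator and that of a free rotor, the softer the vibration the closer to the rotor, while zero-point energy and enthalpy stay harmonic. This treatment yields a 31.3 kcal/mol barrier above the separated molecules, in free energy (low modes after Grimme, 1 atm) at ωB97M-V/def2-TZVP//B3LYP-D3(BJ)/def2-SVP in the gas phase. With the other standard state, the calculation arrives at a 29.4 kcal/mol barrier above the separated molecules, in free energy (low modes after Grimme, 1 M) at ωB97M-V/def2-TZVP//B3LYP-D3(BJ)/def2-SVP in the gas phase. For this last kind of energy, the barrier, counted from the separated molecules, rises by 12.5 kcal/mol when free energy (low modes after Grimme, 1 M) takes the place of electronic energy at B3LYP-D3(BJ)/def2-SVP in the gas phase.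

What happens when the structures stay as they are and only the method of the energy changes? With the saddle point and the minima on both sides kept as optimised at B3LYP-D3(BJ)/def2-SVP, the barrier in electronic energy above the separated molecules in the gas phase comes to 10.5 kcal/mol at B3LYP-D3(BJ)/def2-SVP, 14.2 kcal/mol at M06-2X/6-31G(d), 17.2 kcal/mol at ωB97X-D/6-311+G(d,p), 18.6 kcal/mol at ωB97X-D/def2-TZVP and 16.9 kcal/mol at ωB97M-V/def2-TZVP. Step by step, going from B3LYP-D3(BJ)/def2-SVP to M06-2X/6-31G(d)//B3LYP-D3(BJ)/def2-SVP, in electronic energy in the gas phase, raises the barrier, counted from the separated molecules, by 3.7 kcal/mol. In the same way, going from B3LYP-D3(BJ)/def2-SVP to ωB97X-D/6-311+G(d,p)//B3LYP-D3(BJ)/def2-SVP, in electronic energy in the gas phase, raises the barrier, counted from the separated molecules, by 6.7 kcal/mol. The third comparison of this kind is that going from B3LYP-D3(BJ)/def2-SVP to ωB97X-D/def2-TZVP//B3LYP-D3(BJ)/def2-SVP, in electronic energy in the gas phase, raises the barrier, counted from the separated molecules, by 8.1 kcal/mol.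

The surrounding medium comes last. Going from the gas phase to a conductor-like polarizable continuum model of acetonitrile at B3LYP-D3(BJ)/def2-SVP, in electronic energy, raises the barrier, counted from the separated molecules, by 1.3 kcal/mol, and going from the gas phase to the SMD (solvation model based on density) continuum model of acetonitrile at B3LYP-D3(BJ)/def2-SVP, in electronic energy, raises the barrier, counted from the separated molecules, by 1.8 kcal/mol. For the other solvent, going from the gas phase to a conductor-like polarizable continuum model of toluene at B3LYP-D3(BJ)/def2-SVP, in electronic energy, moves the barrier, counted from the separated molecules, by 0.7 kcal/mol: the two values count as about the same, and going from the gas phase to the SMD (solvation model based on density) continuum model of toluene at B3LYP-D3(BJ)/def2-SVP, in electronic energy, raises the barrier, counted from the separated molecules, by 1.7 kcal/mol.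

Where does the step lead? The step shows a reaction energy of -25.7 kcal/mol between the minima at the two ends of the path, in electronic energy at B3LYP-D3(BJ)/def2-SVP in the gas phase. It has a reaction energy of -29.5 kcal/mol between the minima at the two ends of the path, in electronic energy at ωB97M-V/def2-TZVP//B3LYP-D3(BJ)/def2-SVP in the gas phase.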